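The forecaster could see the structures, the changing bonds, the level and the medium, but it could see no number of the calculation. The reaction as drawn is `Nc1c(C(=O)N=C(N)N)nc(N(C)C)[c:3]([Cl:6])n1.c1c(cc[c:7]([O-:5])c1)F>>CN(C)c1nc(C(N=C(N)N)=O)c(N)n[c:3]1[O:5][c:7]1ccc(F)cc1.[Cl-:6]`. What happens here is an attack of an anionic nucleophile on a halogen-bearing aromatic carbon. In the substrate, Cl6 sits on the ring carbon C3, and the 4-fluorophenoxide carries its formal negative charge on O5. C3-O5 forms and C3-Cl6 breaks. In the product, O5 joins C3 to the fluorinated ring through C7, and chloride is the second product.

The forecaster reasoned that the ring nitrogens and the carbonyl group would help to take up the negative charge, but it thought that the amino and dimethylamino groups would push electrons back into the ring. The forecaster judged the ring to be only moderately activated. To the forecaster, the concentrated charge on O5 would bind firmly to the amino and guanidine hydrogens in the reactants. The forecaster argued that O5 would have to give up this binding to reach C3. It reasoned that the charge would then have to spread into a ring only moderately poor in electrons. The forecaster concluded that these costs would weigh on the barrier. At the transition state, C3-O5 should be clearly formed but should remain long. The forecaster reasoned that a deactivated ring would hold an adduct poorly, so chloride should have begun to leave, with C3-Cl6 clearly stretched.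

A neural network potential named OrbMol v2 yielded energies and geometries. Numbers mean gas-phase electronic energy, measured from the partners' complex. The attack of O5 on C3 has a barrier that comes to 7.3 kcal/mol. The blind guess of 24.0 kcal/mol for the barrier lay 16.7 kcal/mol too high. For the step as a whole there is a reaction energy of -25.0 kcal/mol between the two end minima, with the products still together as one complex. One arrangement and conformer of the partners was followed, and a lower one is not ruled out.

The charges and the Wiberg bond orders were computed with GFN2-xTB. The saddle point carries a bond order of 0.36 for C3-O5 at the transition state, a bond order of 0.91 for C3-Cl6 and a bond order of 1.23 for C7-O5. The distances complete this structure. The product has a C3-O5 length of 1.35 Å at the product end of the path, and the transition state has C3-O5 of length 1.91 Å in the transition structure. The guess of 1.85 Å for C3-O5 turned out 0.06 Å too short. For the bond to chlorine, the reactant has C3-Cl6 at 1.74 Å at the path's reactant end, and the transition state has C3-Cl6 measuring 1.78 Å in the transition state. The guess of 2.10 Å for C3-Cl6 turned out 0.32 Å too long. The potential aims to copy ωB97M-V in def2-TZVPD. The energy of the saddle point was lowered by three tenths of a kcal/mol, to match DFT on like steps.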